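`[CoH:3]<-1(<-[CH2:1]=[CH:5]1Cn1nc(Cc2ccc(OC)cc2)c2ccccc2c1=O)(<-[C-]#[O+])(<-[C-]#[O+])<-[C-:2]#[O+]`

The organic partner is an allyl group on the ring nitrogen of a phthalazinone that also carries a methoxybenzyl group, and its terminal alkene, C1-C5, sits side-on on cobalt Co3 in this hydride carbonyl complex: `[CoH:3]<-1(<-[CH2:1]=[CH:5]1Cn1nc(Cc2ccc(OC)cc2)c2ccccc2c1=O)(<-[C-]#[O+])(<-[C-]#[O+])<-[C-:2]#[O+]>>[Co:3](<-[C-]#[O+])(<-[C-]#[O+])([C@@H:5](Cn1nc(c2ccccc2c1=O)Cc1ccc(cc1)OC)[CH3:1])<-[C-:2]#[O+]`. In the starting complex Co3 carries three carbon monoxide ligands. The hydride H3 sits on the same metal. The moving atoms are H3, which passes from the metal to C1, and C1 itself, while C5 stays on cobalt as the alkyl carbon; the phthalazinone and its methoxybenzyl group remain spectators. What happens here is an insertion of an alkene into a cobalt-hydrogen bond that gives the branched alkyl. C1-H3 forms while Co3-H3 and Co3-C1 turn into an agostic contact. The source of both geometries and energies is OrbMol v2, a neural network potential; OrbMol v2 aims to copy ωB97M-V/def2-TZVPD, and a small network trained at this level on like steps corrected geometries and energies alike. The drawing leaves several matters open. Which spin state applies? The complex was taken as a singlet at all three points. How does the alkene lie against the hydride at the outset? At the start the alkene lies across the line from Co3 to H3, so its turn is part of the climb. Where does the carbonyl carbon C2 stand relative to H3? At the start C2 stands opposite H3 on Co3, and at the end it stands beside H3. Does the metal keep any hold on H3 once it has reached C1? At the end H3 and C1 are held by Co3 in an agostic contact that is not drawn. Do other ligand arrangements or other groups of the molecule enter? Forms with the ligands rearranged were not computed, and no other reactive group of the molecule was examined. The geometry follows the hydrogen first. Co3-H3 is 1.46 Å in the first minimum, 1.50 Å at the saddle and 1.75 Å in the second minimum, and at the transition state C1-H3 is 1.67 Å, in the second minimum 1.16 Å. The angle Co3-H3-C1 is 84° at the saddle. The alkene carbons come next. In the first minimum C5-C1 is 1.39 Å, at the transition state 1.40 Å, in the second minimum 1.50 Å, and Co3-C1 is 2.07 Å in the first minimum, 2.13 Å at the saddle point and 2.21 Å in the second minimum. At the transition state Co3-C5 is 2.08 Å, in the second minimum 1.97 Å, and Co3-C2 is 1.84 Å in the first minimum, 1.78 Å in the transition structure and 1.78 Å in the second minimum. Counting starts at the starting form, with gas-phase electronic energy. The path between the two minima crosses a saddle point 8.2 kcal/mol above the start. The path was followed from a single starting conformer. End minus start comes to -0.7 kcal/mol, and the two count as level. Zero-point energy is missing from the electronic energies, while a hydrogen moves in this step. The remaining steps of the cycle were not computed. The calculation did not choose which carbon ends on cobalt; the drawing set it.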